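What lay before the forecaster was the drawn step, `C=C[N:5]=[N+:7]=[N-:2].COCC[C:1]#[CH:3]>>C=C[n:5]1[n:7][n:2][cH:3][c:1]1CCOC`, together with the bonds that change, the level and the medium. No number of the calculation was available to it, so its account had to be built from connectivity alone. The step drawn here, read from left to right, is a 1,3-dipolar cycloaddition of an azide to an alkyne. Partner A is `C=C[N:5]=[N+:7]=[N-:2]`, which bears N2, N5 and N7, and partner B is `[CH:3]#[C:1]CCOC`, which bears C1 and C3.

The drawing can be read directly. N5 carries the vinyl group and N2 is the terminal nitrogen of the azide, with N7 between them. C1 carries the methoxyethyl chain and C3 is the terminal carbon of the alkyne. N5-C1 and N2-C3 form, and the drawn product holds a ring of five atoms.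

The forecaster reasoned that the azide would have to bend and that the alkyne would have to distort before bonding developed. It judged that neither partner was activated. The forecaster thought the chain on C1 a weak donor without conjugation. It assumed that the vinyl group on N5 would offer some conjugation with the azide but no strong push or pull. The forecaster argued that the meeting of substituted nitrogen and substituted carbon would count against this regiochemistry. It concluded that the barrier should lie slightly above that of a typical unactivated pair.

For the geometry, the forecaster mistook N2 for the more nucleophilic end of the azide, which is in fact the substituted nitrogen N5. It expected N2-C3 to be the shorter forming bond at the transition state. The forecaster expected N5-C1 between its two substituted atoms to be the longer one. Formation of the ring should release a great deal of energy, the forecaster reasoned, so that the transition state should be reached early on the path.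

The calculation locates a saddle point with a single imaginary frequency of 391i cm-1, and the path has a single stage. The optimised structure has N5-C1 at 2.25 Å at the transition state. The forecast of 2.35 Å for N5-C1 turned out 0.10 Å too long, which counts as a hit. At the terminal atoms of the two partners, the computed structure has N2-C3 at 2.12 Å. The forecast of 2.15 Å for N2-C3 turned out 0.03 Å too long, which counts as a hit. The path ends with N5-C1 at 1.37 Å at the product end of the path and N2-C3 at 1.36 Å.

How far have the bonds come at the saddle point? The charges are IAO charges and the bond orders are of Wiberg's kind, in the IAO basis, at B3LYP-D3(BJ)/def2-SVP. The new contacts carry a bond order of 0.24 for N5-C1 at the transition state and a bond order of 0.33 for N2-C3. Within the partners, the computed values are a bond order of 1.42 for N5-N7, a bond order of 2.11 for N7-N2 and a bond order of 2.53 for C1-C3. N5-C1 stands at 20% of its change in bond order, and N2-C3 stands at 24% of its change in bond order. The two forming bonds have made 22% of their change in bond order on average, with a synchronicity of 0.90 at the transition state. The blind forecast that the transition state would be early holds: the saddle point is early.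

The energies remain. For what follows, energies are given in electronic energy at ωB97X-D/def2-TZVP//B3LYP-D3(BJ)/def2-SVP in the gas phase and a barrier is counted from the complex of the two partners, unless something else is named. The step as a whole carries a reaction energy of -67.9 kcal/mol in electronic energy between the minima at the two ends of the path at ωB97X-D/def2-TZVP//B3LYP-D3(BJ)/def2-SVP in the gas phase. Turning to the frontier orbitals, the gap from the HOMO of partner B to the LUMO of partner A at B3LYP-D3(BJ)/def2-SVP, 5.7 eV, is smaller than the gap from the HOMO of partner A to the LUMO of partner B at B3LYP-D3(BJ)/def2-SVP, 7.5 eV. On the side of charge, partner B has given up 0.06 e of charge at the transition state, and partner A has taken up 0.06 e of charge at the transition state. The cost of reaching the saddle point can be divided between the partners. The electronic distortion energy of partner A at B3LYP-D3(BJ)/def2-SVP in the gas phase, 19.2 kcal/mol, is larger than that of partner B, 9.0 kcal/mol. The 19.2 kcal/mol of electronic energy to distort partner A, the 9.0 kcal/mol of electronic energy to distort partner B and the electronic interaction energy of -12.7 kcal/mol between them add up to the barrier of 15.5 kcal/mol in electronic energy above the separated molecules at B3LYP-D3(BJ)/def2-SVP in the gas phase. The climb from the complex comes out as a barrier of 26.4 kcal/mol in electronic energy above the complex of the two partners at ωB97X-D/def2-TZVP//B3LYP-D3(BJ)/def2-SVP in the gas phase. The blind forecast of 27.0 kcal/mol for the barrier in electronic energy above the complex of the two partners at ωB97X-D/def2-TZVP//B3LYP-D3(BJ)/def2-SVP in the gas phase turned out 0.6 kcal/mol too high, which counts as a hit.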